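The question asks how high the barrier of the step `CO[C:7](=[S:4])[O:8][c:2]1ccc(C(C)C)cc1>>CO[C:7]([S:4][c:2]1ccc(C(C)C)cc1)=[O:8]` is, and how the quoted number depends on the kind of energy and the level of theory.

C2-S4 forms and C2-O8 breaks. O8-C7 rises to a double bond, and C7-S4 drops to a single bond. The aryl ring stays intact, and C7 keeps its methoxy group and stays bonded to both O8 and S4. The step drawn here, read from left to right, is a 1,3 shift of an aryl group from oxygen to sulfur in O-aryl thiono compounds.

What does it cost to reach the saddle point between these two structures? Does that cost stay put when electronic energy gives way to other kinds of energy? And what happens to it when other levels are applied to the same geometries?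

What follows is electronic energy at ωB97M-V/def2-TZVP on geometries from B3LYP-D3(BJ)/def2-SVP in the gas phase, with each barrier counted from the reactant at its lowest located minimum, wherever nothing else is named. The calculation gives the step a 46.2 kcal/mol barrier above the reactant at its lowest located minimum, in electronic energy at ωB97M-V/def2-TZVP//B3LYP-D3(BJ)/def2-SVP in the gas phase.

Zero-point energy comes in next, and the step shows a 44.4 kcal/mol barrier above the reactant at its lowest located minimum, in electronic energy with zero-point energy at ωB97M-V/def2-TZVP//B3LYP-D3(BJ)/def2-SVP in the gas phase. Enthalpy brings the step to a 44.4 kcal/mol barrier above the reactant at its lowest located minimum, in enthalpy at ωB97M-V/def2-TZVP//B3LYP-D3(BJ)/def2-SVP in the gas phase. The free energy of activation is the difference in Gibbs free energy between the transition state and the reactant, the quantity that enters the rate constant in transition state theory. In that kind of energy the calculation has a 45.6 kcal/mol barrier above the reactant at its lowest located minimum, in free energy (harmonic, 1 atm) at ωB97M-V/def2-TZVP//B3LYP-D3(BJ)/def2-SVP in the gas phase. A separate treatment of the low modes leads to a 44.7 kcal/mol barrier above the reactant at its lowest located minimum, in free energy (low modes after Grimme, 1 atm) at ωB97M-V/def2-TZVP//B3LYP-D3(BJ)/def2-SVP in the gas phase. The standard state is the last term to vary, and the harmonic treatment then stands at a 45.6 kcal/mol barrier above the reactant at its lowest located minimum, in free energy (harmonic, 1 M) at ωB97M-V/def2-TZVP//B3LYP-D3(BJ)/def2-SVP in the gas phase. The treatment of low modes at that standard state gives a 44.7 kcal/mol barrier above the reactant at its lowest located minimum, in free energy (low modes after Grimme, 1 M) at ωB97M-V/def2-TZVP//B3LYP-D3(BJ)/def2-SVP in the gas phase.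

The geometries now stay fixed while the functional and basis set are exchanged. Level after level on the same structures (the saddle point and the minima on both sides, from B3LYP-D3(BJ)/def2-SVP), the barrier in electronic energy above the reactant at its lowest located minimum in the gas phase reads 44.6 kcal/mol at B3LYP-D3(BJ)/def2-SVP, 49.5 kcal/mol at M06-2X/6-31G(d), 45.7 kcal/mol at PBE0-D3(BJ)/def2-SVP, 48.9 kcal/mol at ωB97X-D/def2-SVP and 46.2 kcal/mol at ωB97M-V/def2-TZVP. The reference for each shift is the level of the geometries. In the first comparison, in electronic energy in the gas phase, the change from B3LYP-D3(BJ)/def2-SVP to M06-2X/6-31G(d)//B3LYP-D3(BJ)/def2-SVP raises the barrier, counted from the reactant at its lowest located minimum, by 4.9 kcal/mol. In the second, in electronic energy in the gas phase, the change from B3LYP-D3(BJ)/def2-SVP to PBE0-D3(BJ)/def2-SVP//B3LYP-D3(BJ)/def2-SVP raises the barrier, counted from the reactant at its lowest located minimum, by 1.1 kcal/mol. In the third, in electronic energy in the gas phase, the change from B3LYP-D3(BJ)/def2-SVP to ωB97X-D/def2-SVP//B3LYP-D3(BJ)/def2-SVP raises the barrier, counted from the reactant at its lowest located minimum, by 4.3 kcal/mol.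

Where does the step lead? The step ends with a reaction energy that comes to -16.7 kcal/mol between the minima at the two ends of the path, in electronic energy at B3LYP-D3(BJ)/def2-SVP in the gas phase. The path closes with a reaction energy that comes to -18.7 kcal/mol between the minima at the two ends of the path, in electronic energy at ωB97M-V/def2-TZVP//B3LYP-D3(BJ)/def2-SVP in the gas phase.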